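In `CC(=O)[C:9]#[N+:4][O-:3].C/[N:7]=[CH:6]/CC(F)F>>CC(=O)[C:9]1=[N:4][O:3][C@@H:6](CC(F)F)[N:7]1C`, two bonds have to be made, C9-N7 and O3-C6, and none is broken outright, while C9-N4 drops to a double bond and N7-C6 drops to a single bond. As drawn, from left to right, this step is a 1,3-dipolar cycloaddition of a nitrile oxide to an imine. In the nitrile oxide, C9 carries an acetyl group and is triply bonded to N4, which bears a formal positive charge and is bonded to O3, which bears a formal negative charge. In the imine, N7 carries a methyl group, and C6 carries one hydrogen and a methylene group, whose neighbouring carbon holds two fluorine atoms and a hydrogen. The right side is one molecule with no formal charges, built on a five-membered ring of C9, N4, O3, C6 and N7: two carbons, two nitrogens and one oxygen. In that ring the acetyl group stands on C9, next to N7, whose three neighbours are C9, C6 and the methyl carbon. C6 has four different neighbours, O3, N7, a hydrogen and the methylene group, and the product is drawn as one stereoisomer at this centre. One set of geometries, optimised at B3LYP-D3(BJ)/def2-SVP, serves both levels; each reaction energy is taken between the separate, relaxed molecules of the two sides; the comparison is of electronic energies in the gas phase. This step's reaction energy reads -44.9 kcal/mol at B3LYP-D3(BJ)/def2-SVP and -48.9 kcal/mol at ωB97M-V/def2-TZVP; the shift is -4.0 kcal/mol. Over 77 counted steps of this class, the same change of level shifts the reaction energy by -4.8 kcal/mol in the median, by -6.4 kcal/mol to -3.9 kcal/mol in eight of ten; this step, one of those counted, lies inside that span. With a further step of this class in hand, the estimate of the reaction energy at ωB97M-V/def2-TZVP is the value at B3LYP-D3(BJ)/def2-SVP less 4.8 kcal/mol, with a margin of 1.6 kcal/mol, that span's farthest reach from its median; that margin is on the change of level alone. Worked on this step, -44.9 kcal/mol less 4.8 kcal/mol makes -49.7 kcal/mol; at ωB97M-V/def2-TZVP the calculation gives -48.9 kcal/mol; the two values lie 0.8 kcal/mol apart, inside the margin; taken over unchanged, the value at B3LYP-D3(BJ)/def2-SVP would lie 4.0 kcal/mol from the one at ωB97M-V/def2-TZVP.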